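`O=[C:4]=[CH:5]Cl.C[C:7]1=[CH:3]C1`

Which bonds have to be made and broken among C3, C4, C5 and C7? You can read them off the reaction as drawn: `O=[C:4]=[CH:5]Cl.C[C:7]1=[CH:3]C1>>C[C@@:7]12C[C@@H:3]1[C:4](=O)[C@H:5]2Cl`. The step drawn here, read from left to right, is a [2+2] cycloaddition of a ketene with an alkene to a cyclobutanone. On the left you have two molecules. One is a ketene, with its oxygen on C4, and chlorine and hydrogen on C5. The other is a cyclopropene, a three-membered ring with one double bond, between C3 and C7. What is new on the product side? C5-C7 forms, and C4-C3 forms. And what is gone? C5-C4 drops to a single bond, and C3-C7 drops to a single bond. The right side holds one molecule, a cyclobutanone fused to a three-membered ring, and the edge shared by the two rings is the bond between C3 and C7. What else do you find at the reacting atoms? C7 carries a methyl group and the ring methylene, and C3 carries a hydrogen and that methylene.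

The comparison is of electronic energies in the gas phase; one set of geometries, optimised at B3LYP-D3(BJ)/def2-SVP, serves both levels; each reaction energy is taken between the separate, relaxed molecules of the two sides. This step's reaction energy reads -58.9 kcal/mol at B3LYP-D3(BJ)/def2-SVP and -52.9 kcal/mol at B3LYP-D3(BJ)/def2-TZVP: a shift of +6.0 kcal/mol. Within the class, over 85 counted steps, the median shift is +6.3 kcal/mol, with eight of ten between +5.6 kcal/mol and +7.1 kcal/mol; among those counted, this step lies inside that span. As to a further step of the class, the class's rule gives its reaction energy at B3LYP-D3(BJ)/def2-TZVP as the one at B3LYP-D3(BJ)/def2-SVP plus 6.3 kcal/mol, usually to within 0.8 kcal/mol (how far the span above reaches from its median); that margin is on the change of level alone. Applied to this step, the rule turns -58.9 kcal/mol into -52.6 kcal/mol (plus 6.3 kcal/mol); at B3LYP-D3(BJ)/def2-TZVP the calculation gives -52.9 kcal/mol, a gap of 0.3 kcal/mol, inside the margin.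

How often such an estimate holds was counted on some computed cases of the class; for further cases it may hold less often.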